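`CC(=O)c1ccc([C:6](=[O:2])[CH:5]=[C:3]=[O:4])cc1.C[CH:1]=[O:9]>>CC(=O)c1ccc([C:6]2=[CH:5][C:3](=[O:4])[O:9][C@@H:1](C)[O:2]2)cc1`

`c1ccc(O[C:6]([CH:5]=[C:3]=[O:4])=[O:2])cc1.C[CH:1]=[O:9]>>C[C@@H:1]1[O:2][C:6](Oc2ccccc2)=[CH:5][C:3](=[O:4])[O:9]1`

The pair shown is made of two reactions of a single class: from left to right as drawn, a [4+2] cycloaddition of an alpha-oxoketene with a carbonyl compound to a 1,3-dioxin-4-one each time.

Both reactions share one reactant, acetaldehyde, and the same reacting chain in the other: O2 double-bonded to C6, C6 joined to C5, and C5 double-bonded to the ketene carbon C3, which carries O4. On the left-hand side of the 4-acetylphenyl member and of the phenoxy member stand two separate molecules, this oxoketene and the aldehyde, whose carbonyl group is made up of C1 and O9, with the methyl group on C1. On the right-hand side of each stands one molecule, built on a six-membered ring that holds two oxygen atoms. The ring runs O2, C1, O9, C3, C5, C6 and back to O2, with O4 outside it on C3. The new bonds are O2-C1 and C3-O9. No pair of atoms bonded on the left-hand side is parted on the right-hand side. Gone are the double bonds of O2-C6, C5-C3 and C1-O9, each of which drops to a single bond, while C6-C5 rises to a double bond. The group that is changed is the substituent on C6, an atom whose bonds change, and it stands there on both sides. In the 4-acetylphenyl member a carbon of the benzene ring is bonded to C6, and the acetyl group sits further off, at the para position of that ring. In the phenoxy member an oxygen atom is bonded to C6, and that oxygen carries the phenyl ring.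

For both members the reaction energy is taken between the separate, relaxed molecules of the two sides, right-hand side less left-hand side; reaction energies are ranked with their signs, the more negative being the lower, and not ranked at 1.0 kcal/mol or less apart; the four reaction energies are computed at B3LYP-D3(BJ)/def2-SVP for the gas phase; the same structures, optimised at B3LYP-D3(BJ)/def2-SVP, are used for both kinds of energy, and the harmonic frequencies come from that level; the conditions behind a free energy are an ideal gas at 1 atm for each molecule, and 298.15 K; both reactions join two molecules into one; the entropy lost with the free motion of two molecules enters only the free energy, with a plus sign.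

In electronic energy the reaction energy of the 4-acetylphenyl member is -34.5 kcal/mol and that of the phenoxy member -22.0 kcal/mol, so that the 4-acetylphenyl member lies 12.5 kcal/mol lower.

The reaction energies in free energy are -14.7 kcal/mol (the 4-acetylphenyl member) and -2.9 kcal/mol (the phenoxy member); the 4-acetylphenyl member's reaction energy is the lower of the two, by 11.8 kcal/mol.

Subtracting the 4-acetylphenyl member's reaction energy from the phenoxy member's gives the energy of a formal exchange: the phenoxy member's reaction forwards, the 4-acetylphenyl member's backwards.

As the kind of energy changes, the 4-acetylphenyl member's reaction energy shifts by +19.8 kcal/mol, the phenoxy member's by +19.1 kcal/mol; the difference was +12.5 kcal/mol and becomes +11.8 kcal/mol: a change of 0.7 kcal/mol.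

From 468 reactions of this class 824 pairs were formed and counted: the median shift of a reaction energy is 19.7 kcal/mol in size, the median change of a difference 0.4 kcal/mol; eight in ten differences change by 0.8 kcal/mol or less; for the 551 pairs that can be ranked in electronic energy, the ranking in free energy is the same in 498, reversed in 3 and too close to call in 50; this pair is part of that count.

For a pair of the class that was not counted, the difference in electronic energy serves as the estimate in free energy, to within 0.8 kcal/mol eight times out of ten; in 498 of the 551 ranked pairs the lower member stays the same; one reaction energy alone shifts by 19.7 kcal/mol in the median, at least double the 0.4 kcal/mol of a difference; the accuracy of the harmonic treatment is not what these counts test.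

For this pair the rule is off by 0.7 kcal/mol, a miss within the 0.8 kcal/mol that covers eight pairs in ten; in electronic energy as in free energy, the lower reaction energy belongs to the 4-acetylphenyl member.

How often such an estimate holds was counted on some computed cases of the class; for further cases it may hold less often.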